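`[CH2:1]=[CH:6][CH:4]=[CH2:9].O=C/[CH:5]=[CH:3]/c1ccco1`

Notes to self on the ring where everything happens: at the saddle point the reacting atoms C1, C6, C4, C9, C3 and C5 close a ring of six atoms, in the endo arrangement with the diene s-cis. The diene is `[CH2:1]=[CH:6][CH:4]=[CH2:9]`, with methylene ends C1 and C9. Its partner is `O=C/[CH:5]=[CH:3]/c1ccco1`, where C5 carries the aldehyde group and C3 carries the furyl ring. The whole step is `[CH2:1]=[CH:6][CH:4]=[CH2:9].O=C/[CH:5]=[CH:3]/c1ccco1>>O=C[C@H:5]1[CH2:1][CH:6]=[CH:4][CH2:9][C@@H:3]1c1ccco1`.

Reading the bonds off the drawings: C1-C5 forms and C9-C3 forms, two new bonds in the same step. C6-C4 rises to a double bond. C1-C6 drops to a single bond, C4-C9 drops to a single bond, and C5-C3 drops to a single bond. The product `O=C[C@H]1CC=CC[C@@H]1c1ccco1` is a cyclohexene with the aldehyde group and the furyl ring on neighbouring ring carbons. The furan ring and the carbonyl group are drawn the same on both sides.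

Bookkeeping to remember: the saddle point and the minima on both sides were optimised at B3LYP-D3(BJ)/def2-SVP, and every other level below is a single point on those structures. Convention for these notes: unless something else is named, an energy here is an electronic energy at B3LYP-D3(BJ)/def2-SVP in the gas phase, and a barrier is counted from the separated molecules.

How high is the climb at the geometry's own level, and what does the step give back? The calculation finds a barrier of 13.1 kcal/mol in electronic energy above the separated molecules at B3LYP-D3(BJ)/def2-SVP in the gas phase. Across the step it has a reaction energy in electronic energy between the separate, relaxed molecules of the two sides at B3LYP-D3(BJ)/def2-SVP in the gas phase that comes to -36.3 kcal/mol.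

What do the two levels that share a second functional name say, starting with the one whose basis set has the shorter name? The single points yield a barrier of 14.0 kcal/mol in electronic energy above the separated molecules at M06-2X/6-31G(d)//B3LYP-D3(BJ)/def2-SVP in the gas phase. As for the shift, set against B3LYP-D3(BJ)/def2-SVP, M06-2X/6-31G(d)//B3LYP-D3(BJ)/def2-SVP moves the barrier, counted from the separated molecules, by 0.8 kcal/mol, which counts as about the same, both in electronic energy in the gas phase. For the whole step this level has a reaction energy in electronic energy between the separate, relaxed molecules of the two sides at M06-2X/6-31G(d)//B3LYP-D3(BJ)/def2-SVP in the gas phase that comes to -44.2 kcal/mol.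

Next, the other basis set under that name. Here the computed value is a barrier of 15.8 kcal/mol in electronic energy above the separated molecules at M06-2X/6-311+G(d,p)//B3LYP-D3(BJ)/def2-SVP in the gas phase. For comparison, set against B3LYP-D3(BJ)/def2-SVP, M06-2X/6-311+G(d,p)//B3LYP-D3(BJ)/def2-SVP raises the barrier, counted from the separated molecules, by 2.7 kcal/mol, both in electronic energy in the gas phase. Alongside it comes a reaction energy in electronic energy between the separate, relaxed molecules of the two sides at M06-2X/6-311+G(d,p)//B3LYP-D3(BJ)/def2-SVP in the gas phase that comes to -40.2 kcal/mol.

One level remains. What does it make of the same structures? Its single points come out with a barrier of 14.5 kcal/mol in electronic energy above the separated molecules at PBE0-D3(BJ)/def2-TZVP//B3LYP-D3(BJ)/def2-SVP in the gas phase. Across the step they show a reaction energy in electronic energy between the separate, relaxed molecules of the two sides at PBE0-D3(BJ)/def2-TZVP//B3LYP-D3(BJ)/def2-SVP in the gas phase that comes to -40.2 kcal/mol. On the shift, set against B3LYP-D3(BJ)/def2-SVP, PBE0-D3(BJ)/def2-TZVP//B3LYP-D3(BJ)/def2-SVP raises the barrier, counted from the separated molecules, by 1.4 kcal/mol, both in electronic energy in the gas phase.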